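Question: what barrier and what reaction energy does the step `c1ccc([C:5]#[N+:1][S-:2])cc1.C/[CH:4]=[CH:8]\C=O>>C[C@@H:4]1[S:2][N:1]=[C:5](c2ccccc2)[C@@H:8]1C=O` have at each of three levels of theory?

Answer: start with the structures as drawn. In `[S-:2][N+:1]#[C:5]c1ccccc1`, C5 carries the phenyl ring and is triply bonded to N1, and N1 carries S2; the formal plus charge stands on N1 and the formal minus charge on S2. In `C/[CH:4]=[CH:8]\C=O`, C4 and C8 share the double bond, C4 carries a methyl group and C8 carries the carbonyl group. Two bonds must form, C5-C8 and S2-C4. C8-C4 drops to a single bond, and C5-N1, drawn triple on the left, is drawn double on the right. The product `C[C@@H]1SN=C(c2ccccc2)[C@@H]1C=O` contains a five-membered ring of one sulfur, one nitrogen and three carbons.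

The step drawn here, read from left to right, is a 1,3-dipolar cycloaddition of a nitrile sulfide to an alkene.

The saddle point and the minima on both sides were optimised at B3LYP-D3(BJ)/def2-SVP in the gas phase, and at the saddle point the aldehyde carbonyl group is s-trans to the reacting C8-C4 double bond. The two other levels are single points on those structures. How high is the barrier at each level, and how far does each single point stand from the geometry's own level?

For the answer, energies are given in electronic energy at B3LYP-D3(BJ)/def2-SVP in the gas phase and a barrier is counted from the separated molecules, unless something else is named. The geometry's own level yields a barrier that comes to 4.2 kcal/mol above the separated molecules, in electronic energy at B3LYP-D3(BJ)/def2-SVP in the gas phase. The single point with the other basis set yields a barrier that comes to 5.5 kcal/mol above the separated molecules, in electronic energy at B3LYP-D3(BJ)/def2-TZVP//B3LYP-D3(BJ)/def2-SVP in the gas phase. The single point with another functional and another basis set yields a barrier that comes to 6.4 kcal/mol above the separated molecules, in electronic energy at M06-2X/6-311+G(d,p)//B3LYP-D3(BJ)/def2-SVP in the gas phase.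

Now the reaction energies, taken in the same order of levels. The calculation arrives at a -38.6 kcal/mol reaction energy between the separate, relaxed molecules of the two sides, in electronic energy at B3LYP-D3(BJ)/def2-SVP in the gas phase. Next comes a -35.9 kcal/mol reaction energy between the separate, relaxed molecules of the two sides, in electronic energy at B3LYP-D3(BJ)/def2-TZVP//B3LYP-D3(BJ)/def2-SVP in the gas phase. The third entry is a -44.2 kcal/mol reaction energy between the separate, relaxed molecules of the two sides, in electronic energy at M06-2X/6-311+G(d,p)//B3LYP-D3(BJ)/def2-SVP in the gas phase.

The shifts of the barrier remain, again level by level. Going from B3LYP-D3(BJ)/def2-SVP to B3LYP-D3(BJ)/def2-TZVP//B3LYP-D3(BJ)/def2-SVP, in electronic energy in the gas phase, raises the barrier, counted from the separated molecules, by 1.3 kcal/mol. Likewise, going from B3LYP-D3(BJ)/def2-SVP to M06-2X/6-311+G(d,p)//B3LYP-D3(BJ)/def2-SVP, in electronic energy in the gas phase, raises the barrier, counted from the separated molecules, by 2.2 kcal/mol.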